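You asked: in this ether, what separates the boat path from the chair path, and how high is the barrier on each?

Start with the structure as drawn, `C/[CH:8]=[CH:12]/[CH2:13][O:6][c:7]1cc[c:4](-c2ccoc2)[cH:9][cH:10]1`. O6 sits on the ring carbon C7 and on the methylene carbon C13. C13 is joined to C12, C12 is double-bonded to C8, and C8 carries a methyl group. Next to C7 in the ring stands C10, a carbon bearing hydrogen, and across the ring from C7 stands C4, which carries a furan ring.

Now read the change from the drawn reaction, `C/[CH:8]=[CH:12]/[CH2:13][O:6][c:7]1cc[c:4](-c2ccoc2)[cH:9][cH:10]1>>C[C@H:8]([CH:12]=[CH2:13])[C@@H:10]1[C:7](=[O:6])C=C[C:4](c2ccoc2)=[CH:9]1`. The C10-C8 bond forms and the O6-C13 bond breaks. C7-O6 rises to a double bond, C13-C12 rises to a double bond, and C12-C8 drops to a single bond. In the ring, C10-C7 drops to a single bond, C10-C9 drops to a single bond, and C9-C4 rises to a double bond.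

Both paths make and break these same bonds. What separates them is a name: one runs through a boat transition state and gives `[CH2:13]=[CH:12][C@@H:8](C)[C@H:10]1[CH:9]=[C:4](c2ccoc2)C=C[C:7]1=[O:6]`, the other runs through a chair transition state and gives `[CH2:13]=[CH:12][C@H:8](C)[C@H:10]1[CH:9]=[C:4](c2ccoc2)[CH:11]=[CH:5][C:7]1=[O:6]`. The two products differ in the configuration at C8. At the saddle point, the six atoms O6, C13, C12, C8, C10 and C7 lie roughly as in the boat form of cyclohexane on one path, and as in its chair form on the other.

From the structures alone, the forecaster expected that the boat would bring C12 and C13 into eclipsed positions over C7 and O6. It reasoned that the chair would stagger the forming and breaking bonds. The forecaster expected that the chair path would have the lower barrier. It reasoned that the ring would keep one end of the array partly flat, and that the gap would be moderate.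

The level here is ωB97M-V/def2-TZVP//B3LYP-D3(BJ)/def2-SVP in the gas phase and the kind of energy electronic energy, save where another is named; a barrier is measured from the reactant at its lowest located minimum. On the order of the two paths, the blind forecast that the chair path would have the lower barrier holds: the barrier in electronic energy above the reactant at its lowest located minimum at ωB97M-V/def2-TZVP//B3LYP-D3(BJ)/def2-SVP in the gas phase on the chair path, 40.2 kcal/mol, is lower than that on the boat path, 43.1 kcal/mol. The blind forecast of 3.5 kcal/mol for the gap by which the chair path would lie below the other, both barriers taken in electronic energy above the reactant at its lowest located minimum at ωB97M-V/def2-TZVP//B3LYP-D3(BJ)/def2-SVP in the gas phase, came out 0.6 kcal/mol too large, which counts as a hit.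

Now walk each path to its saddle point. The charges are IAO charges and the bond orders are of Wiberg's kind, in the IAO basis, at B3LYP-D3(BJ)/def2-SVP. The boat saddle point shows C10-C8 at 2.30 Å and O6-C13 at 2.37 Å at the boat transition state. At the boat transition state, C10-C8 is less advanced than O6-C13. On the chair path the optimised structure has C10-C8 at 2.23 Å and O6-C13 at 2.22 Å at the chair transition state. At the chair transition state, C10-C8 is less advanced than O6-C13. As for where each saddle point stands along its path, the transition state is central in both paths.

Back at the fork, the chair path is favoured over the boat path, of the paths computed, and the barrier in electronic energy above the reactant at its lowest located minimum at ωB97M-V/def2-TZVP//B3LYP-D3(BJ)/def2-SVP in the gas phase of the chair path lies 2.9 kcal/mol below that of the boat path. Beside that stands a second pair of barriers: the barrier in electronic energy above the reactant at its lowest located minimum at B3LYP-D3(BJ)/def2-SVP in the gas phase on the chair path, 34.1 kcal/mol, is lower than that on the boat path, 36.0 kcal/mol. On the product side, the reaction energy in electronic energy between the reactant and the product, each at its lowest located minimum at ωB97M-V/def2-TZVP//B3LYP-D3(BJ)/def2-SVP in the gas phase on the boat path, 10.8 kcal/mol, and that on the chair path, 10.0 kcal/mol, are about the same.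

Turning to the reacting atoms, the two paths are about the same in the charge on C10, the charge on O6, the charge on C13 and the charge on C8, all at the transition state. For the forming bond, C10-C8 at the chair transition state, 2.23 Å, is shorter than that bond at the boat transition state, 2.30 Å. For the breaking bond, O6-C13 at the chair transition state, 2.22 Å, is shorter than that bond at the boat transition state, 2.37 Å.

Does the barrier go along with the O6-C13 distance at the transition state?

In this pair the lower barrier in electronic energy above the reactant at its lowest located minimum at ωB97M-V/def2-TZVP//B3LYP-D3(BJ)/def2-SVP in the gas phase goes with the shorter O6-C13 distance at the transition state.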